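Start with the groups on the reacting atoms in `C[C:4]#[CH:5].CC(C)[S:6][OH:3]>>CC(C)[S@:6](/[CH:5]=[CH:4]/C)=[O:3]`. The step drawn here, read from left to right, is a syn addition of a sulfenic acid to an alkyne over five centres, giving the vinyl sulfoxide. What do you find on the alkyne, `[CH:5]#[C:4]C`? C4 carries a methyl group, and C5 carries its own hydrogen at the end of the triple bond C4-C5. And on the sulfenic acid, `CC(C)[S:6][OH:3]`? S6 carries an isopropyl group and O3, and O3 carries H3. Now, which bonds change? You can count three: O3-H3 breaks, C4-H3 forms, and C5-S6 forms. In the vinyl sulfoxide `C/[CH:4]=[CH:5]/[S@:6](=[O:3])C(C)C`, C4-C5 is drawn as a double bond. C4 now bears the former H3 beside its methyl group, C5 bears sulfur beside its hydrogen, and S6 bears O3 through a double bond.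

Counted from the separated molecules: electronic energies, gas phase, geometries from B3LYP-D3(BJ)/def2-SVP throughout. Between M06-2X/def2-TZVP and ωB97M-V/def2-TZVP this step's barrier moves by -0.6 kcal/mol: from 17.4 kcal/mol to 16.8 kcal/mol. Among the 338 steps of its class computed alike the median move is -0.6 kcal/mol; between -1.1 kcal/mol and -0.3 kcal/mol lie eight of ten: this step lies inside that span. For a next step computed alike, put the ωB97M-V/def2-TZVP barrier at the M06-2X/def2-TZVP barrier plus the class's median, allowance 0.5 kcal/mol: for eight of ten or more of the counted steps the allowance was enough. The bare distance between this step's two barriers is 0.6 kcal/mol; once the median is added the distance is 0.0 kcal/mol (the sum: 16.8 kcal/mol): within the allowance. This step belongs to the 338 steps counted.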